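`F/[CH:8]=[CH:5]/[CH:1]=[CH:9]/COC[CH:4]=[CH2:7]`

Start with what stands on the reacting atoms. The four carbons C8, C5, C1 and C9 make up a conjugated diene. C8, at one end, carries a fluorine. C9, at the other end, carries a methylene group, and that methylene is joined through an ether oxygen to a second methylene on C4. C4 and C7 are the two carbons of a terminal alkene, and C7 is a methylene end.

The step as drawn is `F/[CH:8]=[CH:5]/[CH:1]=[CH:9]/COC[CH:4]=[CH2:7]>>F[C@@H:8]1[CH2:7][C@@H:4]2COC[C@@H:9]2[CH:1]=[CH:5]1`.

As drawn, from left to right, this step is an intramolecular Diels-Alder reaction.

What changes between the two sides? Two bonds form, C9-C4 and C8-C7. C4-C7, C9-C1 and C5-C8 each drop to a single bond, and C1-C5 rises to a double bond. In the product, C8, C7, C4, C9, C1 and C5 make a six-membered ring, and a five-membered ring holding the oxygen shares the C9-C4 bond with it.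

Where do the structures come from? The saddle point and the minima on both sides were optimised at B3LYP-D3(BJ)/def2-SVP, in gas phase, and at the saddle point the ring fusion is cis. Every other level here is a single point on those geometries.

How high is the barrier, then, at each level? What follows is electronic energy at B3LYP-D3(BJ)/def2-SVP in the gas phase, with each barrier counted from the reactant at its lowest located minimum, wherever nothing else is named. For the closure of C9-C4 and C8-C7, the barrier in electronic energy above the reactant at its lowest located minimum in the gas phase, always with the saddle point and the minima on both sides as optimised at B3LYP-D3(BJ)/def2-SVP, comes to 20.3 kcal/mol at B3LYP-D3(BJ)/def2-SVP, 25.6 kcal/mol at B3LYP/6-31G(d), 22.4 kcal/mol at B3LYP-D3(BJ)/def2-TZVP, 24.4 kcal/mol at M06-2X/def2-TZVP, 23.8 kcal/mol at ωB97X-D/def2-SVP and 26.0 kcal/mol at ωB97X-D/def2-TZVP.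

And how does the product stand against the reactant? The calculation finds a reaction energy of -37.2 kcal/mol between the reactant and the product, each at its lowest located minimum, in electronic energy at B3LYP-D3(BJ)/def2-SVP in the gas phase. Single points on the reactant and the product give a reaction energy of -33.3 kcal/mol between the reactant and the product, each at its lowest located minimum, in electronic energy at B3LYP/6-31G(d)//B3LYP-D3(BJ)/def2-SVP in the gas phase and a reaction energy of -31.9 kcal/mol between the reactant and the product, each at its lowest located minimum, in electronic energy at B3LYP-D3(BJ)/def2-TZVP//B3LYP-D3(BJ)/def2-SVP in the gas phase. Next comes a reaction energy of -37.5 kcal/mol between the reactant and the product, each at its lowest located minimum, in electronic energy at M06-2X/def2-TZVP//B3LYP-D3(BJ)/def2-SVP in the gas phase. The remaining two single points give a reaction energy of -45.2 kcal/mol between the reactant and the product, each at its lowest located minimum, in electronic energy at ωB97X-D/def2-SVP//B3LYP-D3(BJ)/def2-SVP in the gas phase and a reaction energy of -39.9 kcal/mol between the reactant and the product, each at its lowest located minimum, in electronic energy at ωB97X-D/def2-TZVP//B3LYP-D3(BJ)/def2-SVP in the gas phase.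

What separates each barrier from the one at the level of the optimisation? Taking the levels in the same order, from B3LYP-D3(BJ)/def2-SVP to B3LYP/6-31G(d)//B3LYP-D3(BJ)/def2-SVP the barrier, counted from the reactant at its lowest located minimum, rises by 5.3 kcal/mol; both barriers are in electronic energy in the gas phase. Next, from B3LYP-D3(BJ)/def2-SVP to B3LYP-D3(BJ)/def2-TZVP//B3LYP-D3(BJ)/def2-SVP the barrier, counted from the reactant at its lowest located minimum, rises by 2.1 kcal/mol; both barriers are in electronic energy in the gas phase. Then, from B3LYP-D3(BJ)/def2-SVP to M06-2X/def2-TZVP//B3LYP-D3(BJ)/def2-SVP the barrier, counted from the reactant at its lowest located minimum, rises by 4.1 kcal/mol; both barriers are in electronic energy in the gas phase. On the same structures, from B3LYP-D3(BJ)/def2-SVP to ωB97X-D/def2-SVP//B3LYP-D3(BJ)/def2-SVP the barrier, counted from the reactant at its lowest located minimum, rises by 3.5 kcal/mol; both barriers are in electronic energy in the gas phase. Lastly, from B3LYP-D3(BJ)/def2-SVP to ωB97X-D/def2-TZVP//B3LYP-D3(BJ)/def2-SVP the barrier, counted from the reactant at its lowest located minimum, rises by 5.7 kcal/mol; both barriers are in electronic energy in the gas phase.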